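`CC[CH2:6][C:5]1([N+:7](=[O:1])[O-:3])CCCCC1`

On C5, a carbon of a cyclohexane ring, sit a nitro group and a propyl chain, the chain joined to C5 through its methylene carbon C6: `CC[CH2:6][C:5]1([N+:7](=[O:1])[O-:3])CCCCC1>>CC[CH:6]=[C:5]1CCCCC1.[N:7](=[O:1])[OH:3]`. The step drawn here, read from left to right, is a five-centre loss of nitrous acid from a nitroalkane. C5 is quaternary: it carries the nitrogen N7, the chain carbon C6 and two ring carbons, and it bears no hydrogen. C6 bears an ethyl group and two hydrogens, one of them the named H6. In the nitro group N7 has a formal positive charge, O1 is drawn doubly bonded to it, and O3 is drawn singly bonded to it with a formal negative charge. H6-C6 breaks and H6-O3 forms, on the oxygen that carries the negative charge. C5-N7 breaks as well. C6-C5 rises to a double bond, exocyclic to the six-membered ring, and C6 is left with one hydrogen and the ethyl group. N7, O1 and O3, with the former H6 on O3, make up the neutral nitrous acid. Both barriers are electronic energies in the gas phase, counted from the reactant at its lowest located minimum, on geometries from B3LYP-D3(BJ)/def2-SVP. The barrier of this step: 41.7 kcal/mol at B3LYP/def2-SVP; 43.3 kcal/mol at B3LYP-D3(BJ)/def2-SVP; the move, +1.6 kcal/mol. In its class the 94 steps computed alike have a median move of +0.4 kcal/mol; between -0.3 kcal/mol and +1.1 kcal/mol fall eight of ten moves: this step lies over the upper end of that span. Little comes from the class's median move, +0.4 kcal/mol, so look to the allowance; the class's median added to the barrier at B3LYP/def2-SVP estimates the barrier at B3LYP-D3(BJ)/def2-SVP for a next step computed alike, 0.7 kcal/mol being the allowance: in eight of ten cases or more a counted step stayed within the allowance. Left as they are, this step's two barriers are 1.6 kcal/mol apart; the sum with the median is 42.1 kcal/mol, 1.2 kcal/mol the distance left: outside the allowance. None of the 94 steps counted is this step.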